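`[CH3:3][OH:7].Cc1cccc([C:4](C)=[O:9])c1`

Notes to self, read from the drawing first. C3 is the carbon of the alcohol: it carries H3 and two further hydrogens, and it is bonded to O7, which carries H7. C4 is the carbonyl carbon of the ketone, double-bonded to O9, and it carries a methyl group and an aryl ring. That ring has its own methyl group, meta to C4. The reaction as drawn:

`[CH3:3][OH:7].Cc1cccc([C:4](C)=[O:9])c1>>[CH2:3]=[O:7].Cc1cccc([C@@H:4](C)[OH:9])c1`

The step drawn here, read from left to right, is an uncatalysed transfer of two hydrogens from an alcohol to a carbonyl group.

On the drawing, H3-C3 and O7-H7 break, while H3-C4 and H7-O9 form. C3-O7 rises to a double bond and C4-O9 drops to a single bond.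

The forecaster pictured both hydrogens moving in one concerted, cyclic arrangement. It reasoned that such a transfer should be demanding with no metal or acid to polarise the carbonyl group. The forecaster argued that the hydride would leave a carbon activated only by its hydroxyl oxygen. It expected conjugation with the ring to make C4 less electrophilic. The forecaster concluded that the barrier should sit in the range of uncatalysed hydride and proton shuttles. For the overall balance, it reasoned that the double bond of formaldehyde would be the weaker one. The forecaster judged that oxidising methanol should cost more than reducing the ketone would return. It concluded that the step should end uphill of the complex.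

So how high is the saddle point? Barriers are counted from the complex of the two partners; unless something else is named they are given in electronic energy, in the gas phase, at ωB97M-V/def2-TZVP//B3LYP-D3(BJ)/def2-SVP. The bare number for this step is a barrier of 41.2 kcal/mol in electronic energy above the complex of the two partners at ωB97M-V/def2-TZVP//B3LYP-D3(BJ)/def2-SVP in the gas phase. The blind forecast of 46.0 kcal/mol for the barrier in electronic energy above the complex of the two partners at ωB97M-V/def2-TZVP//B3LYP-D3(BJ)/def2-SVP in the gas phase came out 4.8 kcal/mol too high.

Now the other kinds of energy, one at a time. The first correction brings us to a barrier of 36.8 kcal/mol in electronic energy with zero-point energy above the complex of the two partners at ωB97M-V/def2-TZVP//B3LYP-D3(BJ)/def2-SVP in the gas phase. Next comes a barrier of 35.7 kcal/mol in enthalpy above the complex of the two partners at ωB97M-V/def2-TZVP//B3LYP-D3(BJ)/def2-SVP in the gas phase. The free-energy figure is a barrier of 36.7 kcal/mol in free energy (harmonic, 1 atm) above the complex of the two partners at ωB97M-V/def2-TZVP//B3LYP-D3(BJ)/def2-SVP in the gas phase.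

The treatment of low modes after Grimme places each vibration's entropy between that of a harmonic oscillator and that of a free rotor, closer to the rotor the softer the vibration, while zero-point energy and enthalpy stay harmonic. With that treatment the calculation has a barrier of 37.5 kcal/mol in free energy (low modes after Grimme, 1 atm) above the complex of the two partners at ωB97M-V/def2-TZVP//B3LYP-D3(BJ)/def2-SVP in the gas phase.

Then the standard state. The harmonic route ends at a barrier of 36.7 kcal/mol in free energy (harmonic, 1 M) above the complex of the two partners at ωB97M-V/def2-TZVP//B3LYP-D3(BJ)/def2-SVP in the gas phase. The low-mode route ends at a barrier of 37.5 kcal/mol in free energy (low modes after Grimme, 1 M) above the complex of the two partners at ωB97M-V/def2-TZVP//B3LYP-D3(BJ)/def2-SVP in the gas phase.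

Last, where the step leads. The smaller basis shows a 12.4 kcal/mol reaction energy in electronic energy between the minima at the two ends of the path at B3LYP-D3(BJ)/def2-SVP in the gas phase. The path ends with a 9.4 kcal/mol reaction energy in electronic energy between the minima at the two ends of the path at ωB97M-V/def2-TZVP//B3LYP-D3(BJ)/def2-SVP in the gas phase. The blind forecast of 9.0 kcal/mol for the reaction energy in electronic energy between the minima at the two ends of the path at ωB97M-V/def2-TZVP//B3LYP-D3(BJ)/def2-SVP in the gas phase came out 0.4 kcal/mol too low, which counts as a hit.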